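`C=C/[CH:3]=[N+:1](\C)[CH2-:6].N#CC[CH:2]=[CH2:8]>>C=C[C@@H:3]1[N:1](C)[CH2:6][CH2:8][C@H:2]1CC#N`

`CC(=O)/[CH:3]=[N+:1](\C)[CH2-:6].N#CC[CH:2]=[CH2:8]>>CC(=O)[C@H:3]1[N:1](C)[CH2:6][CH2:8][C@@H:2]1CC#N`

One class holds both reactions shown: taken from left to right as drawn, either one is a 1,3-dipolar cycloaddition of an azomethine ylide to an alkene.

Common to the vinyl member and the acetyl member is the alkene on the left-hand side, whose C2 carries a cyanomethyl group and whose C8 is a terminal methylene carbon. The other molecule on that side, in each member, is the ylide: N1 bears a methyl group, a formal positive charge and a double bond to C3, and its other neighbour C6 is a methylene carbon with a formal negative charge. The right-hand side of each member is one uncharged molecule, a five-membered ring of N1, C3, C2, C8 and C6. Two bonds form in each reaction, C3-C2 and C6-C8, and these are the bonds that close the ring. As drawn, C2-C8 drops to a single bond and C3-N1 drops to a single bond; no bond between two atoms is lost. The one group that is changed stands on C3: a vinyl group in the vinyl member, and an acetyl group, attached through its carbonyl carbon, in the acetyl member. On each side of each reaction that group is bonded directly to C3, an atom with changing bonds: on the left-hand side to the ylide carbon, on the right-hand side to the ring carbon between N1 and C2.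

The level B3LYP-D3(BJ)/def2-SVP and the gas phase are common to the four reaction energies; right-hand side less left-hand side, taken between the separate, relaxed molecules of the two sides: that is either member's reaction energy; reactants and products keep the structures optimised at B3LYP-D3(BJ)/def2-SVP, where their harmonic frequencies are computed as well; reaction energies are ranked with their signs, the more negative being the lower, and not ranked at 1.0 kcal/mol or less apart; in the free energies the temperature is 298.15 K and each molecule is an ideal gas at 1 atm; both reactions join two molecules into one; the entropy lost with the free motion of two molecules enters only the free energy, with a plus sign. In electronic energy the reaction energy of the vinyl member is -63.6 kcal/mol and that of the acetyl member -55.9 kcal/mol; the vinyl member's reaction energy is the lower of the two, by 7.7 kcal/mol. For the reaction energy in free energy the calculation returns -45.3 kcal/mol for the vinyl member and -37.7 kcal/mol for the acetyl member; the vinyl member's reaction energy is the lower of the two, by 7.6 kcal/mol. Subtracting the vinyl member's reaction energy from the acetyl member's gives the energy of a formal exchange: the acetyl member's reaction forwards, the vinyl member's backwards. The step from electronic energy to free energy changes the reaction energy of the vinyl member by +18.3 kcal/mol and that of the acetyl member by +18.2 kcal/mol; the difference reads +7.7 kcal/mol in electronic energy and +7.6 kcal/mol in free energy and so changes by 0.1 kcal/mol. Within the class (381 counted pairs from 354 reactions), signs aside, the median is 18.6 kcal/mol for a reaction energy's shift and 0.5 kcal/mol for a difference's change, and 1.0 kcal/mol bounds the change in eight pairs out of ten; of 298 pairs with a lower member in electronic energy, that member is still the lower in free energy in 278, the other one in none, and the call is too close in 20; this pair is part of that count. If the pair is a new one of this class, take the difference as it stands in electronic energy and use that value in free energy: eight pairs out of ten stay within 1.0 kcal/mol; in 278 of the 298 ranked pairs the lower member stays the same; one reaction energy alone shifts by 18.6 kcal/mol in the median, at least double the 0.5 kcal/mol of a difference; the 1.0 kcal/mol reflects how the differences scatter, not how accurate the harmonic treatment is. For this pair the rule is off by 0.1 kcal/mol, a miss within the 1.0 kcal/mol that covers eight pairs in ten; the ranking is the same both times: the vinyl member lies lower in electronic energy and in free energy.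

How often such an estimate holds was counted on some computed cases of the class; for further cases it may hold less often.

With the geometries unchanged, a better level, ωB97M-V/def2-TZVP, gives electronic reaction energies of -72.2 kcal/mol for the vinyl member and -63.1 kcal/mol for the acetyl member.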